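We start at the reactant end of the path and read the board from left to right: `CCOC(=O)[N-:5]/[N+:6](C)=[N:4]/C.C[CH:3]=[CH2:1]>>CCOC(=O)[N:5]1[N:6](C)[N:4](C)[C@@H:3](C)[CH2:1]1`. The step drawn here, read from left to right, is a 1,3-dipolar cycloaddition of an azimine to an alkene.

Let us take the left-hand side atom by atom. In `CCOC(=O)[N-:5]/[N+:6](C)=[N:4]/C` three nitrogens stand in a chain: N5, N6 and N4. N5 carries the ethoxycarbonyl group and the formal negative charge. N6, in the middle, carries a methyl group and the formal positive charge. N4 carries a methyl group of its own and is joined to N6 by a double bond. The second molecule, `[CH2:1]=[CH:3]C`, has a double bond between C3 and C1: C3 bears the methyl group, and C1 is the methylene end.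

Now the right-hand side. The molecule drawn there holds a five-membered ring and carries no formal charges. Walking round that ring by the labels, we pass N5, N6, N4, C3 and C1, and come back to N5. Two bonds form: N4-C3 and N5-C1. N4-N6 drops to a single bond, and C3-C1 drops to a single bond.

That puts four bonds in play, and the board leaves open what the path does with them. How many stages does the path have? The path has a single stage.

To walk along it, we fix our terms. Energies are given in electronic energy at B3LYP-D3(BJ)/def2-SVP in the gas phase, unless something else is named, and a barrier is counted from the complex of the two partners. This step's numbers are for its endo transition state. The bond orders are of Wiberg's kind, in the IAO basis and the charges are IAO charges.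

Our eyes stay on two pairs of atoms, N4 with C3 and N5 with C1, which are drawn apart on the left and joined on the right. 24% into the stretch of the path in which the bonds change, the electronic energy at B3LYP-D3(BJ)/def2-SVP in the gas phase stands at 9.2 kcal/mol above the complex of the two partners; N4-C3 is 2.58 Å long (bond order 0.10), N5-C1 is 2.40 Å long (0.12).

Where does the transition state lie? The transition state lies at 54% of the stretch of the path in which the bonds change. Judged by how far the bond changes have come, the transition state is early.

How high does the path go at that point? In the calculation, the climb comes out as a barrier of 14.6 kcal/mol in electronic energy above the complex of the two partners at B3LYP-D3(BJ)/def2-SVP in the gas phase. Beside it stands a barrier of 20.2 kcal/mol in electronic energy above the complex of the two partners at ωB97M-V/def2-TZVP//B3LYP-D3(BJ)/def2-SVP in the gas phase.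

Do the two new bonds change together or one after the other? At the transition state, N5-C1 and N4-C3 are about equally far along.

Now we read N4-C3 and N5-C1 at that saddle point. 54% into the stretch of the path in which the bonds change, the electronic energy at B3LYP-D3(BJ)/def2-SVP in the gas phase stands at 14.6 kcal/mol above the complex of the two partners; N4-C3 is 2.20 Å long (bond order 0.36), N5-C1 is 2.06 Å long (0.39). At 54% of that stretch the path is not yet at its end: the energy there lies 45.1 kcal/mol above the minimum at the product end of the path. The calculation gives a reaction energy in electronic energy between the minima at the two ends of the path at B3LYP-D3(BJ)/def2-SVP in the gas phase that comes to -30.5 kcal/mol.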